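`COc1cccc([NH2+:5][BH3-:8])c1.O=[C:3]=[O:9]`

Two bonds have to form, H5-O9 and H8-C3, and two have to break, H5-N5 and B8-H8, in `COc1cccc([NH2+:5][BH3-:8])c1.O=[C:3]=[O:9]>>COc1cccc([NH:5][BH2:8])c1.O=[CH:3][OH:9]`. As drawn, from left to right, this step is a transfer of two hydrogens from an amine borane to carbon dioxide. Reading the drawing the way I read any scheme, I start with the left-hand molecule. N5 carries the benzene ring with its methoxy group, two hydrogens and B8, and it has a formal plus charge. B8 carries three hydrogens and a formal minus charge. H5 is one of the hydrogens on N5, and H8 is one of those on B8. Carbon dioxide brings C3 and O9. Each of the two hydrogens has to change partner: H8 goes from boron to carbon, and H5 goes from nitrogen to oxygen. N5 and B8 are bonded to each other, so both hydrogens leave from neighbouring atoms. C3 and O9 are bonded to each other, so both hydrogens land on neighbouring atoms. On the right-hand side N5 still holds B8 and the ring, with one hydrogen left, B8 keeps two hydrogens, and both formal charges are gone. C3-O9 drops to a single bond. The ring and the methoxy group read the same on both sides.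

Now to the calculation. What follows is electronic energy at B3LYP-D3(BJ)/def2-SVP in the gas phase wherever nothing else is named, with each barrier counted from the complex of the two partners. By bond order is meant the Wiberg bond order in the IAO basis, by charge the IAO charge. Look at the two travelling hydrogens, H5 and H8, with their old and new partners: at 2% of the stretch of the path in which the bonds change the electronic energy at B3LYP-D3(BJ)/def2-SVP in the gas phase is 7.8 kcal/mol above the complex of the two partners, with H5-O9 at 1.76 Å (bond order 0.07), H8-C3 at 1.97 Å (0.05), H5-N5 at 1.03 Å (0.82), B8-H8 at 1.22 Å (0.92).

How high is the top of the climb? The climb comes out as a barrier of 20.8 kcal/mol in electronic energy above the complex of the two partners at B3LYP-D3(BJ)/def2-SVP in the gas phase, and beside it stands a barrier of 26.4 kcal/mol in electronic energy above the complex of the two partners at ωB97M-V/def2-TZVP//B3LYP-D3(BJ)/def2-SVP in the gas phase. Where does the transition state lie? The transition state lies at 44% of the stretch of the path in which the bonds change. How far have the four bonds got there? The four forming and breaking bonds have made 54% of their change in bond order at the transition state, on average: by that measure (under 40% early, over 60% late) it is central; where it lies on the way, in per cent of the stretch, is another measure. How do the two bonds that break compare at that point, B8-H8 and H5-N5? At the transition state, B8-H8 is further along than H5-N5. And where does H8-C3 stand beside each of them? B8-H8 and H8-C3 are about equally far along at the transition state, and H8-C3 is further along than H5-N5 at the transition state.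

Along the path the bonds change in one stage. Then look at O9 and C3 again, the atoms that take up H5 and H8: at 97% of the stretch of the path in which the bonds change the electronic energy at B3LYP-D3(BJ)/def2-SVP in the gas phase is 5.9 kcal/mol above the complex of the two partners, with H5-O9 at 0.98 Å (bond order 0.78), H8-C3 at 1.12 Å (0.85), H5-N5 at 1.91 Å (0.07), B8-H8 at 2.02 Å (0.05). At 97% of that stretch the path is not yet at its end: the energy there lies 7.9 kcal/mol above the minimum at the product end of the path. The calculation gives a reaction energy of -2.0 kcal/mol in electronic energy between the minima at the two ends of the path at B3LYP-D3(BJ)/def2-SVP in the gas phase.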